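`Cc1ccc(-[n:9]2[n:3][n:1][c:8](C)[n:5]2)cc1`

How much does the barrier of this tetrazole's step depend on the kind of calculation, and what do I allow for on the next step of its kind?

Let us start with the drawing and the groups on the reacting atoms. N9 carries a para-tolyl group and C8 carries a methyl group, as the reaction shows: `Cc1ccc(-[n:9]2[n:3][n:1][c:8](C)[n:5]2)cc1>>Cc1ccc([N-:9][N+:5]#[C:8]C)cc1.[N:3]#[N:1]`. As drawn, from left to right, this step is a loss of dinitrogen from a 2,5-disubstituted tetrazole to a nitrile imine.

Take the reactant slowly. It is a five-membered ring of four nitrogens and one carbon. Going round from N9, the ring runs through N3, N1, C8 and N5, and then back to N9. The para-tolyl group and the methyl group are its two substituents, so N3, N1 and N5 bear none. N9 has N3 and N5 as its ring neighbours, and C8 has N1 and N5 as its own. N5 therefore stands between the two substituted ring atoms on one side, and the pair N3 and N1 links them on the other.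

Now look at what has to change. Two bonds break, N9-N3 and C8-N1. These are the two bonds that tie the pair N3 and N1 to the remainder of the ring, so the ring opens and that pair departs as dinitrogen, with N3-N1 drawn as a triple bond. The other product is an open chain. In it, C8-N5 is drawn as a triple bond, N5 bears a formal positive charge, and N9 bears a formal negative charge.

Both barriers are electronic energies in the gas phase, counted from the minimum at the reactant end of the path, on geometries from B3LYP-D3(BJ)/def2-SVP. This step's barrier reads 39.7 kcal/mol at B3LYP-D3(BJ)/def2-SVP and 36.3 kcal/mol at B3LYP-D3(BJ)/def2-TZVP, a move by -3.4 kcal/mol. Of its class 40 steps are computed alike: for them that move has a median of -3.4 kcal/mol, and eight of ten lie between -3.6 kcal/mol and -3.3 kcal/mol: this step lies inside that span. The barrier at B3LYP-D3(BJ)/def2-SVP with the class's median added came within 0.2 kcal/mol of the barrier at B3LYP-D3(BJ)/def2-TZVP in eight of ten or more of these steps: allow for as much on a next step of the class. Held against this step: the sum, 36.3 kcal/mol, lies 0.0 kcal/mol from the barrier at B3LYP-D3(BJ)/def2-TZVP, 36.3 kcal/mol: inside the allowance.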